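`CO[C:5]1=[C:7](C)[C@@H:3]2[CH:1]=[CH:6][C@H:4]1[C:11](=O)[O:10]2`

A methoxy group on C5 and a methyl group on C7 stand next to the reacting atoms in `CO[C:5]1=[C:7](C)[C@@H:3]2[CH:1]=[CH:6][C@H:4]1[C:11](=O)[O:10]2>>O=[C:11]=[O:10].CO[c:5]1[cH:4][cH:6][cH:1][cH:3][c:7]1C`. The step drawn here, read from left to right, is a retro-Diels-Alder loss of carbon dioxide from the bicyclic adduct of a 2-pyrone and an alkyne. In the reactant, C3 and C4 are bridgeheads, and each carries one hydrogen. Three bridges join them: C7 and C5, C1 and C6, and a lactone link that runs from C3 through O10 and C11 to C4. C5 is bonded to C4, and C7 is bonded to C3. C11 carries a carbonyl oxygen besides O10. Two bonds break: C4-C11 and C3-O10. The unit of C11 and O10 leaves as carbon dioxide, in which O10-C11 rises to a double bond. The carbons C3, C7, C5, C4, C6 and C1 make up the benzene ring of `CO[c:5]1[cH:4][cH:6][cH:1][cH:3][c:7]1C`. Within that ring, C4-C5, C4-C6, C3-C7 and C1-C3, drawn single in the reactant, gain double-bond character. The bonds C5-C7 and C6-C1 are drawn double in the reactant and as benzene ring bonds in the product. Every barrier here is an electronic energy at B3LYP-D3(BJ)/def2-SVP; every structure stays as optimised in the gas phase; a solvent model changes the energy alone; every barrier is taken from the reactant at its lowest located minimum. This step's barrier stands at 10.7 kcal/mol in the gas phase and at 9.6 kcal/mol in a conductor-like polarizable continuum model of acetonitrile; the shift with the change of medium is -1.1 kcal/mol. Among the steps counted for the class, 367 in all, the same change of medium shifts the barrier by -1.0 kcal/mol in the median, and by -1.8 kcal/mol to -0.2 kcal/mol in eight of ten; this step, itself counted, lies within that span. As for a further step of this class, the barrier in the gas phase less 1.0 kcal/mol serves as the estimate of the one in the conductor-like model of acetonitrile, in most cases within 0.8 kcal/mol (so far does the span reach from its median); the margin takes up the spread of the shift: how near a continuum model comes to a real solvent is another matter; with 0.8 kcal/mol of margin on 1.0 kcal/mol, eight cases of ten share the sign of the shift, while its size runs from -1.8 kcal/mol to -0.2 kcal/mol. Carried out on this step, the rule gives 10.7 kcal/mol less 1.0 kcal/mol, that is 9.7 kcal/mol, while the conductor-like model of acetonitrile gives 9.6 kcal/mol, so that 0.1 kcal/mol lies between the two, inside the margin; without the 1.0 kcal/mol of the rule the gap is 1.1 kcal/mol.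

How often such an estimate holds was counted on some computed cases of the class; for further cases it may hold less often.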